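`C[C:5]1=[CH:10][CH:2]=[C:9](c2ccccc2)[CH2:7][S:6](=O)(=O)[CH2:3]1>>C[C:5](/[CH:10]=[CH:2]\[C:9](c1ccccc1)=[CH2:7])=[CH2:3].O=[S:6]=O`

`C[C:5]1=[CH:10][CH:2]=[C:9](c2cc(F)cc(F)c2)[CH2:7][S:6](=O)(=O)[CH2:3]1>>C[C:5](/[CH:10]=[CH:2]\[C:9](c1cc(F)cc(F)c1)=[CH2:7])=[CH2:3].O=[S:6]=O`

The two reactions shown share their class: either one, taken from left to right as drawn, is a cheletropic loss of sulfur dioxide from a 2,7-dihydrothiepine 1,1-dioxide to a hexa-1,3,5-triene whose middle double bond is cis along the chain.

The phenyl member and the 3,5-difluorophenyl member share one frame. On the left-hand side of each stands one molecule, a seven-membered ring built from C5, C10, C2, C9, C7, S6 and C3, with two oxygens on S6 and a methyl group on C5. Its two carbon-carbon double bonds are C5-C10 and C2-C9. On the right-hand side of each stand two molecules: sulfur dioxide, made up of S6 and its two oxygens, and an open carbon chain running from C3 through C5, C10, C2 and C9 to C7.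

Two bonds to sulfur are gone on the right: C7-S6 breaks and C3-S6 breaks. C3 and C7 are the methylene ends of the chain. C5-C3 rises to a double bond, C2-C10 rises to a double bond and C7-C9 rises to a double bond. C10-C5 drops to a single bond and C9-C2 drops to a single bond.

The one group that differs stands on C9. In the phenyl member it is a plain phenyl ring; in the 3,5-difluorophenyl member that ring carries two fluorine atoms. On the left-hand side, C9 is a ring carbon double-bonded to C2 and bonded to C7, the neighbour of S6, so the group sits directly on an atom whose bonds change. On the right-hand side the group is still on C9, now an end of the C7-C9 double bond. The two fluorine atoms sit out on the aryl ring, away from every atom whose bonds change.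

The reaction energies compared are electronic ones, for the gas phase; the same structures, those optimised at B3LYP-D3(BJ)/def2-SVP, are used at both levels; one definition serves both members: right-hand side less left-hand side, taken between the separate, relaxed molecules of the two sides; lower means more negative or less positive, and a lower member is named only where the two differ by more than 1.0 kcal/mol.

Taken at M06-2X/def2-TZVP, the reaction energy is 28.4 kcal/mol in the phenyl member's case and 27.1 kcal/mol in the 3,5-difluorophenyl member's: the 3,5-difluorophenyl member is lower in reaction energy by 1.3 kcal/mol.

The phenyl member has a reaction energy of 28.3 kcal/mol at ωB97M-V/def2-TZVP, the 3,5-difluorophenyl member one of 27.0 kcal/mol: the 3,5-difluorophenyl member is lower in reaction energy by 1.3 kcal/mol.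

Run the 3,5-difluorophenyl member's reaction forwards and the phenyl member's backwards, on paper: the energy of that exchange is the 3,5-difluorophenyl member's reaction energy less the phenyl member's.

Between M06-2X/def2-TZVP and ωB97M-V/def2-TZVP the shifts in reaction energy are -0.1 kcal/mol for the phenyl member, -0.1 kcal/mol for the 3,5-difluorophenyl member: the difference stays at -1.3 kcal/mol, the same to the tenth.

In this class, where 128 pairs of 92 reactions are counted, one reaction energy shifts by 0.1 kcal/mol and a pair's difference by 0.2 kcal/mol (median sizes); in eight pairs out of ten the difference changes by 0.4 kcal/mol at most; for the 71 pairs that can be ranked at M06-2X/def2-TZVP, the ranking at ωB97M-V/def2-TZVP is the same in 67, reversed in none and too close to call in 4; the pairs counted for the class include this pair.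

If a pair is a new one of this class, the difference at ωB97M-V/def2-TZVP can be put equal to the one at M06-2X/def2-TZVP, a rule that is off by 0.4 kcal/mol or less eight times out of ten; the lower member stays the lower in 67 of 71 pairs that can be ranked; for a single reaction energy the median shift, 0.1 kcal/mol, is not above the 0.2 kcal/mol by which a difference changes; the counts compare one setting with the other and give no verdict on either level.

In this pair the difference is the same to the tenth at both settings, within the rule's 0.4 kcal/mol; the ranking is the same both times: the 3,5-difluorophenyl member lies lower at M06-2X/def2-TZVP and at ωB97M-V/def2-TZVP.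

How often such an estimate holds was counted on some computed cases of the class; for further cases it may hold less often.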